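The alkyne `[CH:1]#[C:8]C(C)(C)OC(F)(F)F` ends in C1, which carries one hydrogen; its other alkyne carbon, C8, is bonded to a carbon that bears two methyl groups and a trifluoromethoxy group through oxygen. The partner `C[S:9][OH:5]` has S9 between a methyl group and O5, and O5 carries H5. The step as drawn is `CC(C)(OC(F)(F)F)[C:8]#[CH:1].C[S:9][OH:5]>>CC(C)(OC(F)(F)F)[C:8](=[CH2:1])[S@@:9](C)=[O:5]`.

The step drawn here, read from left to right, is a syn addition of a sulfenic acid to an alkyne over five centres, giving the vinyl sulfoxide.

What stands on the right? One molecule, `[CH2:1]=[C:8]([S@@:9](C)=[O:5])C(C)(C)OC(F)(F)F`, holds every atom of the two on the left. C1 is now a methylene end, and C8 carries S9 and the carbon with the two methyl groups.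

Which bonds are new, and which are gone? C1-H5 and C8-S9 are new on the product side, and O5-H5 is gone. H5 passes from O5 to C1, while S9 joins C8. C1-C8 is drawn triple on the left and double on the right.

What do the sulfur and its oxygen look like on the right? O5 has no hydrogen and is drawn with a double bond to S9, where the left side has a single bond between them. S9 is drawn as a stereocentre, with O5, C8 and the methyl carbon as its bonded neighbours.

The two levels differ in how the energy is computed, not in the structures: the geometries are those of B3LYP-D3(BJ)/def2-SVP; a reaction energy is the difference between the separate, relaxed molecules of the two sides; the comparison is of electronic energies in the gas phase.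

This step's reaction energy is -29.4 kcal/mol at B3LYP-D3(BJ)/def2-SVP and -33.3 kcal/mol at B3LYP-D3(BJ)/def2-TZVP; the shift is -3.9 kcal/mol.

Among the 339 steps counted for this class, the median shift is -6.0 kcal/mol and eight of ten fall between -6.6 kcal/mol and -4.5 kcal/mol; this step, one of those counted, lies over that span.

On a further step of the class, the estimate of the reaction energy at B3LYP-D3(BJ)/def2-TZVP is the value at B3LYP-D3(BJ)/def2-SVP less 6.0 kcal/mol, with a margin of 1.5 kcal/mol (how far that span reaches from its median); such a margin covers the move from one level to the other and says nothing of the error left at the second.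

Applied to this step, the rule turns -29.4 kcal/mol into -35.4 kcal/mol (less 6.0 kcal/mol), where B3LYP-D3(BJ)/def2-TZVP gives -33.3 kcal/mol, 2.1 kcal/mol away, outside the margin; the rule aside, 3.9 kcal/mol separates the value at B3LYP-D3(BJ)/def2-SVP from the value at B3LYP-D3(BJ)/def2-TZVP.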